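What can be read off the drawn structures alone? The two reactants are `O=CCO` and `CC(=O)O`. In `O=[CH:2][CH2:8]O` the aldehyde carbon C2 is bonded to the methylene carbon C8, and C8 bears a hydroxyl group. In `C[C:4](O)=[O:3]` the carboxyl carbon C4 carries a methyl group, a hydroxyl group and the doubly bonded oxygen O3.

Which bonds does each channel change? In channel 3 and channel 2 the list is one and the same. C8-C4 forms, C2-O3 forms and C8-C2 breaks, and the four reacting atoms make a ring of four at the transition state. The products are `C[C:4](O)([CH2:8]O)[O:3][CH:2]=O` for channel 3 and `C[C@:4](O)([CH2:8]O)[O:3][CH:2]=O` for channel 2, the latter drawn with a defined stereocentre at C4. These two channels are one and the same reaction, which gives both enantiomers, and any gap between their numbers comes only from the shapes of the structures computed, not from the hand or stereo mark drawn. Channel 1 uses other atoms, as `O=CC[OH:5].O=[C:4](O)[CH3:1]>>O=CC[O:5][C:4](=O)O.[CH4:1]` spells out. There H5-C1 forms, O5-C4 forms, O5-H5 breaks and C1-C4 breaks, again in a ring of four, and the products are `O=CCOC(=O)O` and methane.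

What would one expect from this alone? The forecaster reasoned that channel 1 should have the largest barrier, since the hydrogen would go to a saturated carbon with no inclination to accept it. It reasoned that methyl would be a poor leaving group with nothing to stabilise charge separation. The forecaster thought that channels 3 and 2 would have some character of a nucleophilic addition of an oxygen lone pair to the aldehyde carbon. Between those two it expected channel 3 to sit marginally below, on the mistaken premise that its less constrained description should allow the better arrangement; in fact the reaction is the same with or without the stereo mark.

What do the saddle points look like? For channel 3 the calculation gives lengths of 2.28 Å for C8-C4 and 1.57 Å for C2-O3 and 2.06 Å for C8-C2 at the transition state of channel 3. For channel 2 it gives lengths of 2.28 Å for C8-C4 and 1.63 Å for C2-O3 and 2.09 Å for C8-C2 at the transition state of channel 2. For channel 1 it gives lengths of 1.34 Å for H5-C1 and 1.84 Å for O5-C4 and 1.30 Å for O5-H5 and 1.99 Å for C1-C4 at the transition state of channel 1.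

How far has each bond changed? A definition is needed here: by bond order is meant the Wiberg bond order in the IAO basis, at B3LYP-D3(BJ)/def2-SVP on the data set's geometries. On channel 3, the three forming and breaking bonds have made 47% of their change in bond order on average at the transition state of channel 3, and C8-C2 and C2-O3 are about equally far along at the transition state of channel 3. On channel 2, the three forming and breaking bonds have made 47% of their change in bond order on average at the transition state of channel 2, and C8-C2 is further along than C8-C4 at the transition state of channel 2. On channel 1, the four forming and breaking bonds have made 50% of their change in bond order on average at the transition state of channel 1; at the transition state of channel 1, O5-C4 is less advanced than O5-H5. On where the saddle points stand: the transition state is central in all three channels. How evenly do the bonds change? The calculation puts the channels in rising order of the synchronicity at the transition state: channel 2, 0.80, and channel 3, 0.81, about the same; channel 1, 0.87.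

How high are the barriers? A convention has to be fixed beforehand: what follows is electronic energy at B3LYP-D3/TZVP in the gas phase wherever nothing else is named, with each barrier counted from the separate reactants, each as the data set optimised it on its own. The energies are the RGD1 data set's own, at B3LYP-D3/TZVP; the set assigned each saddle point to its reaction with a trained classifier and reports no path followed from any of them at a DFT level; bond orders and charges are ours, at B3LYP-D3(BJ)/def2-SVP on the data set's geometries. On the ranking: the blind forecast that the barriers would rise in the order channel 3, channel 2 and channel 1 holds: in rising order of the barrier in electronic energy at B3LYP-D3/TZVP in the gas phase (above the separate reactants, each as the data set optimised it on its own): channel 3, 60.0 kcal/mol; channel 2, 67.8 kcal/mol; channel 1, 70.3 kcal/mol. For the two channels that share their bond changes, the barrier in electronic energy at B3LYP-D3/TZVP in the gas phase (above the separate reactants, each as the data set optimised it on its own) of channel 3 lies 7.8 kcal/mol below that of channel 2. At this level that gap, which comes only from the shapes of the structures computed, is wider than the marginal one forecast. Do the product sides differ in energy? The calculation places them in rising order of the reaction energy in electronic energy at B3LYP-D3/TZVP in the gas phase (between the molecules of the two sides, each as the data set optimised it on its own): channel 2, -9.9 kcal/mol, and channel 3, -9.9 kcal/mol, and channel 1, -9.1 kcal/mol, about the same. What can be said of the outcome? No winner is named among these channels: the data set holds further channels from this reactant that are not told here.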